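Which bonds does the step drawn here make, and where does this step stand in its class? Read off the structures of `CO[C:7]([CH:8]=[CH2:1])=[CH2:9].N#C[C:3]#[C:5]C#N>>CO[C:7]1=[CH:8][CH2:1][C:3](C#N)=[C:5](C#N)[CH2:9]1`, a methoxy group sits on C7, the carbon next to the reacting end C9; one hydrogen sits on C8, the carbon next to the reacting end C1; and a cyano group sits on each of the reacting carbons C3 and C5. As drawn, from left to right, this step is a Diels-Alder reaction with an alkyne as the dienophile. On the left stand two molecules. The diene is a methoxybutadiene, an open chain C1, C8, C7, C9 with double bonds C1-C8 and C7-C9 joined by the single bond C8-C7, and each of its two ends is a methylene group. The alkyne is dicyanoacetylene, whose C3-C5 is a triple bond. On the right stands one molecule, a methoxy-bearing dicyanocyclohexadiene, with a six-membered carbon ring running C7, C8, C1, C3, C5, C9. Two bonds form, C1-C3 and C9-C5, and each new bond joins a methylene end of the diene to a cyano-bearing carbon of the alkyne. No bond breaks. C1-C8 and C7-C9 are single bonds in the product, while C8-C7 and C3-C5 are its two ring double bonds. The energies are electronic, in the gas phase; a reaction energy is the difference between the separate, relaxed molecules of the two sides; the two levels differ in how the energy is computed, not in the structures: the geometries are those of B3LYP-D3(BJ)/def2-SVP. The reaction energy of this step is -67.9 kcal/mol at B3LYP-D3(BJ)/def2-SVP, -62.6 kcal/mol at B3LYP-D3(BJ)/def2-TZVP: a shift of +5.3 kcal/mol. Within the class, over 121 counted steps, the shift has its median at +5.7 kcal/mol; +4.9 kcal/mol to +8.3 kcal/mol holds eight of ten; this step is among those counted and lies inside that span. Given a further step of the class, add 5.7 kcal/mol to its reaction energy at B3LYP-D3(BJ)/def2-SVP to estimate the one at B3LYP-D3(BJ)/def2-TZVP, usually to within 2.6 kcal/mol, as far as that span reaches from the median; the margin is on the shift between the two levels alone, not on how accurate either level is. On this step: -67.9 kcal/mol plus 5.7 kcal/mol gives -62.2 kcal/mol; the value computed at B3LYP-D3(BJ)/def2-TZVP is -62.6 kcal/mol; the difference, 0.4 kcal/mol, is inside the margin.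

How often such an estimate holds was counted on some computed cases of the class; for further cases it may hold less often.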